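`Cl[C:9]([CH:7]=[C:6]=[O:2])=[O:1].FC(F)(F)[C:10]#[CH:8]>>FC(F)(F)[c:10]1[o:1][c:9](Cl)[cH:7][c:6](=[O:2])[cH:8]1`

`C[C:9](=[O:1])[CH:7]=[C:6]=[O:2].FC(F)(F)[C:10]#[CH:8]>>C[c:9]1[o:1][c:10](C(F)(F)F)[cH:8][c:6](=[O:2])[cH:7]1`

Each of the two reactions drawn here, read from left to right, is a [4+2] cycloaddition of an alpha-oxoketene with an alkyne to a 4H-pyran-4-one.

The chloro member and the methyl member share the same alkyne: a triple bond between C10 and C8, with the trifluoromethyl group on C10 and a hydrogen on C8. They also share the ketene end of the other molecule, where C7 carries a hydrogen and is double-bonded to C6, and C6 is double-bonded to O2. C7 is joined by a single bond to C9, the carbonyl carbon, which holds O1. In both reactions two bonds form, O1-C10 and C6-C8, and no bond breaks outright. Around the new ring, O1-C9 drops to a single bond, C7-C6 drops to a single bond, C9-C7 rises to a double bond, and C10-C8 drops to a double bond. The one group that changes sits on C9: a chlorine atom in the chloro member, a methyl group in the methyl member. C9 forms no new bond itself and stands next to O1, which does. Each product is a ring of C10, O1, C9, C7, C6 and C8, with O2 as a carbonyl oxygen on C6, the trifluoromethyl group on C10, and the chlorine atom or the methyl group on C9.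

Both members' barriers are counted from the separated molecules; electronic energy and the gas phase hold for every barrier here; one set of geometries, from B3LYP-D3(BJ)/def2-SVP, serves both levels; gaps of 1.0 kcal/mol or less are left uncalled.

At M06-2X/def2-TZVP, the chloro member has a barrier of 27.4 kcal/mol and the methyl member one of 23.7 kcal/mol; the methyl member's is the lower by 3.7 kcal/mol.

At ωB97M-V/def2-TZVP the barrier is 26.4 kcal/mol for the chloro member and 22.7 kcal/mol for the methyl member; the methyl member's is the lower by 3.7 kcal/mol.

Between M06-2X/def2-TZVP and ωB97M-V/def2-TZVP the two barriers move by -1.0 kcal/mol (the chloro member) and -1.0 kcal/mol (the methyl member): taken as the methyl member's barrier less the chloro member's, the gap is -3.7 kcal/mol before the change and after, no move to the tenth.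

With 333 pairs of 229 reactions of this class counted, a barrier's move has a median size of 0.9 kcal/mol, a gap's move one of 0.3 kcal/mol, and eight of ten gaps move by no more than 0.5 kcal/mol; 231 of the pairs have a gap that is called at M06-2X/def2-TZVP: at ωB97M-V/def2-TZVP the order is kept in 212 of these, turned round in none and too close to call in 19; this pair is among those counted.

For a further pair of this class, carry the gap over from M06-2X/def2-TZVP to ωB97M-V/def2-TZVP unchanged and allow 0.5 kcal/mol, which covers eight cases of ten; a barrier by itself moves by 0.9 kcal/mol in the median, at least twice as far as a gap (0.3 kcal/mol); none of these numbers says how accurate either level is.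

For this pair the gap's move is 0.0 kcal/mol: within the 0.5 kcal/mol of eight in ten; and the order stands: the lower barrier is the methyl member's at M06-2X/def2-TZVP and at ωB97M-V/def2-TZVP.

How often such an estimate holds was counted on some computed cases of the class; for further cases it may hold less often.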